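Notes to self on what "the barrier" means for this substitution: `CC(C)(C)[S-:7].COC(=O)[CH2:4][Br:5]>>COC(=O)[CH2:4][S:7]C(C)(C)C.[Br-:5]`.

Start with the drawing. The nucleophile `CC(C)(C)[S-:7]` carries its formal negative charge on S7, and S7 sits on a tert-butyl carbon bearing three methyl groups. The electrophile `COC(=O)[CH2:4][Br:5]` has C4 as a methylene carbon with two hydrogens. On one side C4 holds Br5, on the other the carbonyl carbon of a methyl ester. S7-C4 forms and C4-Br5 breaks. The products are the thioether `COC(=O)[CH2:4][S:7]C(C)(C)C` and free bromide `[Br-:5]`, so the negative charge moves from S7 to Br5.

Questions to keep open while reading on. How high does the saddle point lie relative to the two separate reactants? Does it lie above them at all? How far does the answer depend on the functional and basis set used on one fixed set of geometries? How strongly does the surrounding medium act on an anion meeting a neutral molecule?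

Convention before any energy: barriers are counted from the separated molecules; the geometries were optimised in that medium too; unless something else is named they are given in electronic energy, in a conductor-like polarizable continuum model of acetonitrile, at ωB97M-V/def2-TZVP//B3LYP-D3(BJ)/ma-def2-SVP (with p functions on hydrogen).

With that fixed, the reference value for this saddle point is a barrier in electronic energy above the separated molecules at ωB97M-V/def2-TZVP//B3LYP-D3(BJ)/ma-def2-SVP (with p functions on hydrogen) in a conductor-like polarizable continuum model of acetonitrile that comes to 2.2 kcal/mol.

Now keep the structures frozen and swap only the level. Side by side, on the geometries optimised at B3LYP-D3(BJ)/ma-def2-SVP (with p functions on hydrogen), the saddle point's and those of the minima on both sides, the barrier in electronic energy above the separated molecules in a conductor-like polarizable continuum model of acetonitrile comes to -2.7 kcal/mol at B3LYP-D3(BJ)/ma-def2-SVP (with p functions on hydrogen), -4.2 kcal/mol at B3LYP-D3(BJ)/def2-TZVP, 1.6 kcal/mol at M06-2X/def2-TZVP, -1.6 kcal/mol at PBE0-D3(BJ)/def2-TZVP and 2.2 kcal/mol at ωB97M-V/def2-TZVP. Note for later: some of these entries carry a minus sign, and every one of them describes the same saddle point counted from the same zero. Always quote the level along with the value.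

Last, the medium, again on fixed geometries. For dichloromethane, going from the gas phase to a conductor-like polarizable continuum model of dichloromethane at B3LYP-D3(BJ)/ma-def2-SVP (with p functions on hydrogen), both on the geometries optimised in a conductor-like polarizable continuum model of acetonitrile, in electronic energy, raises the barrier, counted from the separated molecules, by 17.7 kcal/mol. For acetonitrile, going from the gas phase to a conductor-like polarizable continuum model of acetonitrile at B3LYP-D3(BJ)/ma-def2-SVP (with p functions on hydrogen), both on the geometries optimised in a conductor-like polarizable continuum model of acetonitrile, in electronic energy, raises the barrier, counted from the separated molecules, by 19.6 kcal/mol. For the third continuum, going from the gas phase to a conductor-like polarizable continuum model of water at B3LYP-D3(BJ)/ma-def2-SVP (with p functions on hydrogen), both on the geometries optimised in a conductor-like polarizable continuum model of acetonitrile, in electronic energy, raises the barrier, counted from the separated molecules, by 20.0 kcal/mol.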